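For `C[Si](C)(C)[C:7]1=[CH:1][C@@H:11]2[O:5][C:9](=O)[C@@:3]1(F)[CH:2]=[CH:10]2>>O=[C:9]=[O:5].C[Si](C)(C)[c:7]1[c:3](F)[cH:2][cH:10][cH:11][cH:1]1`, the bonds to break are C3-C9 and C11-O5, and no pair of atoms gets a new bond. The step drawn here, read from left to right, is a retro-Diels-Alder loss of carbon dioxide from the bicyclic adduct of a 2-pyrone and an alkyne. Notes on the reactant: C3 and C11 are the bridgeheads of a bicycle with three bridges between them. One bridge is C7-C1, drawn double, with the trimethylsilyl group on C7 and hydrogen on C1. Another is C2-C10, also drawn double, with a hydrogen on each carbon. The remaining bridge is the lactone link: C9, a carbonyl carbon bonded to C3, and O5, the ring oxygen bonded to C11. Beyond its three ring bonds, C3 carries fluorine and C11 carries hydrogen. Breaking C3-C9 and C11-O5 cuts the lactone bridge out whole as carbon dioxide, in which O5-C9 rises to a double bond beside the old carbonyl. New on the other side is a benzene ring over C3, C7, C1, C11, C10 and C2, with fluorine on C3 and the trimethylsilyl group on the neighbouring C7. Geometries from B3LYP-D3(BJ)/def2-SVP; on them electronic energies in the gas phase, barriers from the reactant at its lowest located minimum. This step's barrier is 13.2 kcal/mol at B3LYP-D3(BJ)/def2-SVP and 12.0 kcal/mol at B3LYP-D3(BJ)/def2-TZVP: it moves by -1.2 kcal/mol. In its class, 357 steps computed alike, the same change comes to -1.6 kcal/mol in the median and to between -2.0 kcal/mol and -1.3 kcal/mol in eight of ten: this step lies over the upper end of that span. For a next step computed alike expect the barrier at B3LYP-D3(BJ)/def2-TZVP within 0.4 kcal/mol of its barrier at B3LYP-D3(BJ)/def2-SVP plus the class's median: eight of ten or more of the counted steps lay inside. With nothing added this step's barriers at B3LYP-D3(BJ)/def2-SVP and at B3LYP-D3(BJ)/def2-TZVP lie 1.2 kcal/mol apart; the sum with the median, 11.6 kcal/mol, is 0.4 kcal/mol off, within the allowance; the allowance is the longer of the span's two sides from the median, so a step beyond the end nearer the median can still lie within the allowance. This step is itself among the 357 steps counted.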